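Across `O=[C:5]=[CH:4]/[CH:2]=[C:6](/c1ccccc1)[CH:9]=[CH2:1]>>O=[C:5]1[CH2:1][CH:9]=[C:6](c2ccccc2)[CH:2]=[CH:4]1`, one bond has to be made, C5-C1, and none has to be broken outright; the other changes are changes of order along C5-C4, C4-C2, C2-C6, C6-C9 and C9-C1.

As drawn, from left to right, this step is a six-electron ring closure of a dienylketene to a cyclohexa-2,4-dienone.

The reactant `[CH2:1]=[CH:9]/[C:6](=[CH:2]\[CH:4]=[C:5]=O)c1ccccc1` is an open chain of six carbon atoms with an oxygen at one end. C5 is the ketene carbon: it carries the oxygen through a double bond and is doubly bonded to C4 as well. C4 is joined by a single bond to C2, C2 is doubly bonded to C6, C6 is singly bonded to C9, and C9 is doubly bonded to C1, the methylene end of the chain.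

The product `O=[C:5]1[CH:4]=[CH:2][C:6](c2ccccc2)=[CH:9][CH2:1]1` holds a six-membered ring of carbon atoms. The new bond C5-C1 closes that ring, and C5 is now a ketone carbon with C1 and C4 as its neighbours. In the same step the C5-C4 bond drops to a single bond, C4-C2 rises to a double bond, C2-C6 drops to a single bond, C6-C9 rises to a double bond and C9-C1 drops to a single bond. The reactant as drawn has three carbon-carbon double bonds, the product two, and the carbon-oxygen double bond stands in both.

The groups at the reacting atoms can be listed from the drawings. C5 bears the oxygen. C1 bears two hydrogens in the reactant and the same two in the product, where it is the ring methylene between C5 and C9. C4, C2 and C9 each bear one hydrogen on both sides of the arrow. The one substituent on the chain is a phenyl group, and it stands on C6, the one chain carbon other than C5 that carries no hydrogen. C6 lies two bonds from C1, through C9, and three bonds from C5, through C2 and C4. The phenyl group stays attached to C6 in reactant and product alike.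

A bond's progress is the share made of its change in Wiberg bond order from end to end of the path; the energies, electronic, in the gas phase, at B3LYP-D3(BJ)/def2-SVP, count from the minimum at the reactant end of the path. 6.7 kcal/mol is the barrier, -28.6 kcal/mol the reaction energy. The saddle point has C5-C1 at 2.20 Å (bond order 0.28). The forming bond has come 27% of its way at the saddle point; the 94 steps of its class computed alike show a median of 28%, eight of ten between 25% and 29%: this step lies inside that span. Cut in two at their median reaction energy, -28.2 kcal/mol, these steps part so: the more downhill half has its saddle points at a median of 27%, the other half at 28%: in this class the two halves do not part clearly; this step is of the more downhill half. Over 87 classes computed alike the classes' saddle points lie at a median of 27% in the most downhill third of the classes, by their median reaction energies (-107.9 kcal/mol to -31.5 kcal/mol), of 39% in the middle third and of 51% in the third at the uphill end (-9.5 kcal/mol to +39.7 kcal/mol); this step's class, at -28.2 kcal/mol, stands in the middle third; for related steps textbooks know this direction, the more downhill the earlier the saddle point, as the Hammond postulate.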